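How high is the barrier of this step, and does the answer change with how the barrier is quoted?

Let us read the drawing before any energy: `CC[S:9][O:3][CH2:2][C:8]#[C:4]C1CCC1>>CC[S@:9](=[O:3])[C:4](C1CCC1)=[C:8]=[CH2:2]`. S9 carries an ethyl group and is bonded to O3. O3 is bonded to the methylene carbon C2, and C2 is joined to C8, one end of the triple bond. The other end of that bond, C4, carries the cyclobutyl ring. Comparing the two sides, C4-S9 forms and C2-O3 breaks. C8-C2 rises to a double bond, O3-S9 rises to a double bond, and C4-C8 drops from a triple to a double bond. At the transition state, the reacting atoms form a ring of five atoms.

As drawn, from left to right, this step is a [2,3]-sigmatropic rearrangement of a propargylic sulfenate to an allenyl sulfoxide.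

Now think as somebody would with only these structures at hand. The forecaster reasoned that the sulfur-oxygen single bond was weak and polarized. The forecaster judged the ring of the transition structure small and well aligned. It expected these features to ease the climb relative to a purely hydrocarbon shift. The forecaster argued that gaining a strong sulfoxide bond and a sulfur-carbon bond should pay for the carbon-oxygen bond lost and the sulfur-oxygen single bond replaced. It thought that turning the alkyne into an allene should cost some energy. The forecaster concluded that the step should run clearly downhill.

To put a number on the climb, we must fix our terms.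

The setting, unless another is named: electronic energy, ωB97M-V/def2-TZVP//B3LYP-D3(BJ)/def2-SVP, the gas phase, with a barrier measured from the reactant at its lowest located minimum.

The calculation finds a barrier of 23.6 kcal/mol at ωB97M-V/def2-TZVP//B3LYP-D3(BJ)/def2-SVP in the gas phase, in electronic energy, above the reactant at its lowest located minimum. For the height of the saddle point, the blind forecast of 19.0 kcal/mol for the barrier in electronic energy above the reactant at its lowest located minimum at ωB97M-V/def2-TZVP//B3LYP-D3(BJ)/def2-SVP in the gas phase turned out 4.6 kcal/mol too low.

A second zero is possible: the minimum that the path itself reaches on the reactant side. That count comes to a barrier of 23.6 kcal/mol at ωB97M-V/def2-TZVP//B3LYP-D3(BJ)/def2-SVP in the gas phase, in electronic energy, above the minimum at the reactant end of the path.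

Next, keep the geometries and change the level. With the saddle point and the minima on both sides kept as optimised at B3LYP-D3(BJ)/def2-SVP, the barrier in electronic energy above the reactant at its lowest located minimum in the gas phase comes to 22.9 kcal/mol at B3LYP-D3(BJ)/def2-SVP, 23.3 kcal/mol at B3LYP/6-31G(d), 23.8 kcal/mol at PBE0-D3(BJ)/def2-SVP, 18.0 kcal/mol at PBE0-D3(BJ)/def2-TZVP and 23.6 kcal/mol at ωB97M-V/def2-TZVP.

Now set three of these against the level of the geometries. First, from B3LYP-D3(BJ)/def2-SVP to B3LYP/6-31G(d)//B3LYP-D3(BJ)/def2-SVP the barrier, counted from the reactant at its lowest located minimum, moves by 0.4 kcal/mol: the two values count as about the same; both barriers are in electronic energy in the gas phase. Second, from B3LYP-D3(BJ)/def2-SVP to PBE0-D3(BJ)/def2-SVP//B3LYP-D3(BJ)/def2-SVP the barrier, counted from the reactant at its lowest located minimum, moves by 0.9 kcal/mol: the two values count as about the same; both barriers are in electronic energy in the gas phase. Third, from B3LYP-D3(BJ)/def2-SVP to PBE0-D3(BJ)/def2-TZVP//B3LYP-D3(BJ)/def2-SVP the barrier, counted from the reactant at its lowest located minimum, falls by 4.9 kcal/mol; both barriers are in electronic energy in the gas phase.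

That leaves the question of where the step leads. The level of the geometries has a reaction energy of 8.2 kcal/mol at B3LYP-D3(BJ)/def2-SVP in the gas phase, in electronic energy, between the minima at the two ends of the path. The same path also carries a reaction energy of -1.1 kcal/mol at ωB97M-V/def2-TZVP//B3LYP-D3(BJ)/def2-SVP in the gas phase, in electronic energy, between the minima at the two ends of the path. Beside these stands a reaction energy of -2.2 kcal/mol at ωB97M-V/def2-TZVP//B3LYP-D3(BJ)/def2-SVP in the gas phase, in electronic energy, between the reactant and the product, each at its lowest located minimum. The blind forecast of -20.0 kcal/mol for the reaction energy in electronic energy between the reactant and the product, each at its lowest located minimum at ωB97M-V/def2-TZVP//B3LYP-D3(BJ)/def2-SVP in the gas phase turned out 17.8 kcal/mol too low.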